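`C[C:4]1=[CH:1][CH2:10][S:7](=O)(=O)[CH2:2][CH:6]=[C:9]1c1ccc(F)cc1>>C/[C:4]([CH:1]=[CH2:10])=[C:9](\c1ccc(F)cc1)[CH:6]=[CH2:2].O=[S:7]=O`

`C[C:4]1=[CH:1][CH2:10][S:7](=O)(=O)[CH2:2][CH:6]=[C:9]1C#N>>C/[C:4]([CH:1]=[CH2:10])=[C:9](\C#N)[CH:6]=[CH2:2].O=[S:7]=O`

Each of the two reactions drawn here, read from left to right, is a cheletropic loss of sulfur dioxide from a 2,7-dihydrothiepine 1,1-dioxide to a hexa-1,3,5-triene whose middle double bond is cis along the chain.

The two reactants differ in one group, the one on C9: the 4-fluorophenyl member has a 4-fluorophenyl ring there, attached through the ring carbon opposite the fluorine, and the cyano member has a cyano group, attached through its carbon. Each reactant is a seven-membered ring of six carbon atoms and one sulfur atom, and that sulfur carries two oxygen atoms. Around the ring run the methylene C10, the alkene carbon C1, the methyl-bearing C4, then C9, the alkene carbon C6, the methylene C2 and S7, with double bonds at C1-C4 and C9-C6. Two bonds break in both members, C10-S7 and C2-S7, and S7 departs with its two oxygen atoms. Among the carbons, C10-C1, C4-C9 and C6-C2 each rise to a double bond, and C1-C4 and C9-C6 each drop to a single bond. The changed group therefore sits on an atom that belongs to neither breaking bond, and C9 is bonded to C6, the neighbour of C2, and to C4, two atoms along from C10. The products in each member are sulfur dioxide and an open-chain triene running C10, C1, C4, C9, C6, C2, which carries the methyl group on C4 and the changed group on C9, at its middle double bond.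

The kind of energy and the level stay the same throughout: electronic energy, at B3LYP-D3(BJ)/def2-SVP; each structure is the one optimised in the gas phase, with the solvent model added by a single-point calculation; gaps of 1.0 kcal/mol or less are left uncalled; a barrier means, for both members, the height above the reactant at its lowest located minimum. In the gas phase one finds a barrier of 22.9 kcal/mol for the 4-fluorophenyl member and of 21.3 kcal/mol for the cyano member: the two lie 1.6 kcal/mol apart, and the cyano member has the lower barrier. The 4-fluorophenyl member comes to a barrier of 23.7 kcal/mol in a conductor-like polarizable continuum model of toluene, the cyano member to one of 22.0 kcal/mol, a gap of 1.7 kcal/mol with the cyano member as the lower. From the gas phase to the conductor-like model of toluene the 4-fluorophenyl member's barrier moves by +0.8 kcal/mol and the cyano member's by +0.7 kcal/mol: the gap (the cyano member's barrier less the 4-fluorophenyl member's) goes from -1.6 kcal/mol to -1.7 kcal/mol and so moves by 0.1 kcal/mol. Taking the counted pairs of the class together, 128 pairs of 92 reactions, the median size of a barrier's move is 0.7 kcal/mol, that of a gap's move 0.1 kcal/mol; 0.3 kcal/mol or less is the move of eight gaps in ten; 67 of the pairs have a gap that is called in the gas phase: in the conductor-like model of toluene the order is kept in 61 of these, turned round in none and too close to call in 6; this pair is one of those counted. Turning to a further pair of the class, the gap in the gas phase carries over to the conductor-like model of toluene as it is, within 0.3 kcal/mol in eight cases of ten; against a gap's 0.1 kcal/mol, a barrier's own median move is 0.7 kcal/mol: twice as much or more; these numbers are on the change of medium alone, not on how true the continuum model is. This pair's own move of the gap, 0.1 kcal/mol, lies within the 0.3 kcal/mol that covers eight cases of ten; the pair's order holds: the cyano member has the lower barrier in the gas phase and in the conductor-like model of toluene.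

How often such an estimate holds was counted on some computed cases of the class; for further cases it may hold less often.

Outside that comparison, on the same geometries, the more reliable ωB97M-V/def2-TZVP gives gas-phase barriers of 40.0 kcal/mol for the 4-fluorophenyl member and 37.7 kcal/mol for the cyano member.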